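The forecaster could see the drawn structures of this step, the bonds that change, the level and the medium. It could see no computed number of any kind. The step as drawn runs `C[C:3]1=[N+:2]([O-:7])CCC1.CO[C:4](C)=[CH2:5]>>CO[C@:4]1(C)[O:7][N:2]2CCC[C@:3]2(C)[CH2:5]1`.

The step drawn here, read from left to right, is a 1,3-dipolar cycloaddition of a nitrone to an alkene.

Partner A is `C[C:3]1=[N+:2]([O-:7])CCC1`, which bears N2, C3 and O7, and partner B is `[CH2:5]=[C:4](C)OC`, which bears C4 and C5.

What can be read off the drawing? The ring of partner A has five atoms. C3 carries a methyl group and is double-bonded to N2, which has a positive formal charge and bears O7 with a negative formal charge. In partner B, C4 carries a methoxy group and a methyl group and is double-bonded to the methylene end C5. Two bonds form, C3-C5 and O7-C4. C3-N2 drops to a single bond, and C5-C4 drops to a single bond. The drawn product holds two five-membered rings that share a bond.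

What should the two partners do to each other? The forecaster reasoned that the methoxy group on C4 would push electron density onto C5. It reasoned that C3 would be the electrophilic end of the dipole because of the positive nitrogen. The filled orbital of the alkene and the empty orbital of the nitrone were expected to govern the approach, with their largest coefficients at C5 and C3.

How would that show in the lengths? The forecaster concluded that C3-C5 should be the shorter forming bond at the transition state. It expected O7-C4 to stay long because C4 would already be stabilised by its methoxy group. The forecaster guessed a figure for each of the two lengths.

And how high should the climb be? The forecaster expected two effects to oppose each other. The polarity of the partners should bring the barrier down from that of a plain alkene. Loss of the enol ether conjugation should push it up, and C3 and C4 should cost something more as they turn quaternary. The forecaster guessed one figure for the barrier above the reactant complex. It inferred an early transition state from the long forming bonds.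

Now the saddle point itself. The calculation locates the exo transition state, with a single imaginary frequency of 415i cm-1. Endo and exo go by the alkene's methyl group here, and not by its ether group. Of the stretching of the two forming bonds in the imaginary mode, C3-C5 makes up 60%.

What lengths does the optimised structure have? For the bond between the two carbons, it has C3-C5 at 2.12 Å at the transition state. The forecast of 2.15 Å for C3-C5 came out 0.03 Å too long, which counts as a hit. The carbon-oxygen bond comes in with O7-C4 at 2.18 Å. The forecast of 2.45 Å for O7-C4 came out 0.27 Å too long. The path ends with C3-C5 at 1.56 Å at the product end of the path and O7-C4 at 1.42 Å.

By bond order is meant the Wiberg bond order in the IAO basis, by charge the IAO charge, at B3LYP-D3(BJ)/def2-SVP. How far has each bond come at the saddle point? The forming bonds carry a bond order of 0.42 for C3-C5 at the transition state and a bond order of 0.29 for O7-C4. The two bonds drawn double in the partners stand at a bond order of 1.29 for C3-N2 and a bond order of 1.42 for C5-C4. C3-C5 has covered 44% of the way to its product bond order, and O7-C4 has covered 31% of the way to its product bond order. On average the two forming bonds stand at 38% of their change in bond order, with a synchronicity of 0.83 at the transition state. The blind forecast that the transition state would be early holds: the transition state is early.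

What remains is the cost of reaching this point. Unless something else is named, barriers are counted from the complex of the two partners and given in electronic energy, in the gas phase, at M06-2X/def2-TZVP//B3LYP-D3(BJ)/def2-SVP. The calculation first gives a barrier of 19.0 kcal/mol in electronic energy above the complex of the two partners at B3LYP-D3(BJ)/def2-SVP in the gas phase. One breakdown of that cost takes the two partners apart. The 19.3 kcal/mol of electronic energy to distort partner A, the 14.8 kcal/mol of electronic energy to distort partner B and the electronic interaction energy of -24.0 kcal/mol between them add up to the barrier of 10.1 kcal/mol in electronic energy above the separated molecules at B3LYP-D3(BJ)/def2-SVP in the gas phase. One caution: in a basis of this size each partner borrows the other's basis functions once the two are close, which lowers the complex and the transition state by a few kcal/mol against the separated molecules (basis-set superposition). The step as a whole has a reaction energy that comes to -24.0 kcal/mol in electronic energy between the minima at the two ends of the path at M06-2X/def2-TZVP//B3LYP-D3(BJ)/def2-SVP in the gas phase. Next comes a barrier of 23.5 kcal/mol in electronic energy above the complex of the two partners at M06-2X/def2-TZVP//B3LYP-D3(BJ)/def2-SVP in the gas phase. The blind forecast of 13.0 kcal/mol for the barrier in electronic energy above the complex of the two partners at M06-2X/def2-TZVP//B3LYP-D3(BJ)/def2-SVP in the gas phase came out 10.5 kcal/mol too low.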